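What do the drawn structures show? The hydroxy member is `C[C:8](C)([O:9]O)/[CH:2]=[CH:1]/O`, and the hydrogen member is `C[C:8](C)([OH:9])/[CH:2]=[CH:1]/O`. In both, C8 carries two methyl groups and O9, C2 sits between C8 and C1, and C1 carries a hydroxyl group of its own.

Which bonds must change? C1-O9 forms and C8-O9 breaks. C8-C2 rises to a double bond, and the double bond between C1 and C2 becomes single in the product. The reacting atoms C1, C2, C8 and O9 make a ring of four atoms at the transition state. For the hydroxy member the whole step is `C[C:8](C)([O:9]O)/[CH:2]=[CH:1]/O>>C[C:8](C)=[CH:2][C@H:1](O)[O:9]O`.

What is changed, and where? Only the group on O9: a hydroxy group in one member, a hydrogen atom in the other. O9 is the atom that gives up one bond and receives another, and the varied group is bonded directly to it.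

What would one expect from the structures alone? The forecaster pictured a transition state with separated charge, in which the carbon fragment would be positive and O9 with its group would be negative. It reasoned that the bond from C8 to a hydroperoxyl group should be the weaker one, since lone pairs on adjacent oxygen atoms would repel each other. The forecaster argued that the negative charge on O9 could spread onto the neighbouring oxygen. The hydroxy member was therefore expected to have the lower barrier. The forecaster judged that the advantage should be moderate, since a carbon-oxygen single bond would break and form in both members.

How are the energies counted? Throughout, unless something else is named, an energy here is an electronic energy at B3LYP-D3/TZVP in the gas phase, and a barrier is counted from the reactant as the data set optimised it on its own. The energies are the RGD1 data set's own, at B3LYP-D3/TZVP; the set assigned each saddle point to its reaction with a trained classifier and reports no path followed from any of them at a DFT level; bond orders and charges are ours, at B3LYP-D3(BJ)/def2-SVP on the data set's geometries.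

Which member has which barrier? On the direction: the blind forecast that the hydroxy member would have the lower barrier holds: the barrier in electronic energy at B3LYP-D3/TZVP in the gas phase (above the reactant as the data set optimised it on its own) for the hydroxy member, 40.1 kcal/mol, is lower than that for the hydrogen member, 52.9 kcal/mol. From one member to the other, the barrier in electronic energy at B3LYP-D3/TZVP in the gas phase (above the reactant as the data set optimised it on its own) of the hydroxy member lies 12.8 kcal/mol below that of the hydrogen member. On the size of the difference: the blind forecast of 4.0 kcal/mol for the gap by which the hydroxy member would lie below the other, both barriers taken in electronic energy at B3LYP-D3/TZVP in the gas phase (above the reactant as the data set optimised it on its own), came out 8.8 kcal/mol too small.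

How far have the bonds at O9 come at each saddle point? For this question, bond orders are Wiberg bond orders in the IAO basis, at B3LYP-D3(BJ)/def2-SVP on the data set's geometries. The bond to ask about next is C8-O9, beside C1-O9. The calculation finds that C8-O9 is further along than C1-O9 at the transition state of the hydroxy member. Likewise, at the transition state of the hydrogen member, C1-O9 is less advanced than C8-O9. Set side by side, the two members are about the same in the mean share of their change in bond order that the two forming and breaking bonds have made, the share of its change in bond order that C1-O9 has made, the share of its change in bond order that C8-O9 has made and the synchronicity, all at the transition state. On the position of the saddle point, the transition state is central in both members.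

What do the products bring? The calculation finds that the reaction energy in electronic energy at B3LYP-D3/TZVP in the gas phase (between the molecules of the two sides, each as the data set optimised it on its own) for the hydroxy member, -3.0 kcal/mol, is higher than that for the hydrogen member, -5.1 kcal/mol.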